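How high is the barrier when a manganese hydride hands its hydrogen to a ketone? This is the step that sets the alcohol carbon, the one any bench chemist cares about in a reduction.

`c1ccc(-c2ccc(OC[C:1](Cn3cnnn3)=[O:4])cc2)cc1.[MnH:6]<-1<-2(<-[C-]#[O+])(<-[C-]#[O+])<-[P:8](C(C)C)(CC[NH:7]1CC[P:5]2(C(C)C)C(C)C)C(C)C>>[Mn+:6]<-1<-2(<-[C-]#[O+])(<-[C-]#[O+])<-[NH:7](CC[P:8]1(C(C)C)C(C)C)CC[P:5]2(C(C)C)C(C)C.c1ccc(-c2ccc(OC[C@H:1](Cn3cnnn3)[O-:4])cc2)cc1`

The drawing pairs a manganese pincer hydride with a ketone, and the carbonyl carbon C1 carries an aryloxymethyl group on one side and a tetrazolylmethyl group on the other. O4 is the carbonyl oxygen, H6 sits on Mn6, and H7 sits on the amine nitrogen N7. The ligands on Mn6 at the start include two carbon monoxide ligands and an amine pincer with two diisopropylphosphino arms. On the far side of the drawing stand a manganese cation and an alkoxide at O4. As drawn, C1-H6 forms while Mn6-H6 breaks. What happens here is a hydride transfer from manganese to a carbonyl carbon, which gives an ion pair. The two drawn molecules form a single complex at the start. The source of coordinates and energies is OrbMol v2, which is a neural network potential. All three points were calculated with paired spins, as a singlet.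

The forecaster was given the structures, the type of step, the method and a remark on the start, and no number. The forecaster judged H6 fairly labile, with a carbon monoxide ligand across the metal from it and the phosphine arms and the amine pushing electron density onto Mn6. It reasoned that the groups on either side of C1 activated the ketone, as both stabilised the negative charge building up on O4. It expected H7 to hydrogen-bond to O4 and to stay on N7, in a concerted-looking outer-sphere delivery. It weighed the charge separated in the gas phase against the grip of H7 and of electrostatic attraction on the alkoxide, perhaps with O4 drifting towards the vacated site, and it judged the end only modestly uphill, with the C1-H6 bond gained and the ion-pair attraction largely offsetting the lost metal-hydride bond. It expected a low to moderate barrier, as the start was a hydrogen-bonded minimum and the hydride was reactive, though charge still had to develop. It reasoned last that a slightly uphill step put the top of the barrier somewhat late, kept fairly open by the long reach of the metal.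

This is one step of the cycle, from a complex taken as already formed. Electronic energies include no zero-point energy, while a hydrogen moves in this step. OrbMol v2 was fitted to ωB97M-V/def2-TZVPD; a small network trained at that level on similar steps corrected its electronic energies. Bond lengths at the start and the end are left out, as too few were checked. Gas-phase electronic energy is meant, counted from the starting minimum. The step takes a climb of 5.7 kcal/mol to the saddle point. The barrier counts from a single arrangement and conformer of the partners, and a lower one is not ruled out. The end lies 4.5 kcal/mol below the start.

Now the forecast against those figures. The guess of 11.0 kcal/mol for the barrier ended up 5.3 kcal/mol too high. The guess for end minus start, 5.0 kcal/mol, came out 9.5 kcal/mol too high.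

Turn next to the bonds that carry the moving hydrogen. Mn6-H6 comes to 1.72 Å at the top of the barrier. The guess for Mn6-H6 at the saddle, 1.75 Å, came out 0.03 Å too long. At the top of the barrier C1-H6 is 1.75 Å. For C1-H6 at the saddle point the guess stood at 1.58 Å, 0.17 Å too short. The angle Mn6-H6-C1 measures 152° at the top of the barrier.

The carbonyl and the amine proton come after that. O4-C1 stands at 1.24 Å at the top of the barrier. O4···H7 is 2.27 Å at the top of the barrier, and at the top of the barrier N7-H7 reads 1.02 Å.

The pincer donors on the metal complete the picture. Mn6-N7 reads 2.14 Å at the top of the barrier, and Mn6-P5 is 2.29 Å at the top of the barrier. Mn6-P8 reads 2.29 Å at the top of the barrier.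

Last comes the final form. At the end H7 is still on N7 and holds O4, and the two ions lie together as a pair. The drawing omits it, but at the end H6 is still held by Mn6 as well.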